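What could the forecaster see, and what not? It saw the drawing of one step: `CC(C)/[N:5]=[CH:3]/[O:7][C:2](C)=O>>CC(C)[N:5]([C:2](C)=O)[CH:3]=[O:7]`. As drawn, from left to right, this step is a Mumm rearrangement. Read from the left, N5 carries the isopropyl group and is doubly bonded to C3, C3 carries O7, and O7 carries C2, the carbon of the acetyl group. Read from the right, N5 carries the isopropyl group, the acetyl group and C3, while C3 and O7 now make up a formyl group. The forecaster was told that N5-C2 forms and that O7-C2 breaks. The drawing adds that C3-O7 rises to a double bond and that C3-N5 drops to a single bond. Hidden from it were every energy, every distance and every bond order of the calculation. What can be reasoned from so little?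

The forecaster reasoned that the lone pair of N5 would attack C2 while O7-C2 was being cut. It pictured N5, C3, O7 and C2 closed into a ring at the transition state. The forecaster argued that C2 would lose the conjugation of its carbonyl on going tetrahedral, and that N5 would have to bend toward C2. It judged that a shift of this kind should be costly. It reasoned that a good nucleophile at N5 and a good electrophile at C2 would keep the barrier within reach. For the transition state, the forecaster pictured C2 between the two heteroatoms with partial bonds of comparable length. It expected O7-C2 to be the stronger bond in the reactant and the step to run downhill. On those two grounds, it expected the breaking bond to be stretched slightly beyond the forming one, but this inference is mistaken: by Hammond's postulate, a downhill step favours an earlier transition state, with the breaking bond less stretched. The forecaster assumed a near balance of bond orders on the two sides, and it concluded that this balance would place the transition state centrally.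

Each of those claims needs its own number, and the energies are the place to begin. Unless something else is named, an energy here is a free energy (harmonic, 1 atm) at ωB97M-V/def2-TZVP on geometries from B3LYP-D3(BJ)/def2-SVP in the gas phase, and a barrier is counted from the minimum at the reactant end of the path. Which end of the path lies lower? The calculation gives a reaction energy of -14.6 kcal/mol in free energy (harmonic, 1 atm) between the minima at the two ends of the path at ωB97M-V/def2-TZVP//B3LYP-D3(BJ)/def2-SVP in the gas phase. And how high is the climb from the reactant end, given that one method alone is a thin basis for trust? In the calculation, keeping the structures of the saddle point and of the minima on both sides as B3LYP-D3(BJ)/def2-SVP gave them, the barrier in free energy (harmonic, 1 atm) above the minimum at the reactant end of the path in the gas phase is 19.7 kcal/mol at B3LYP-D3(BJ)/def2-SVP, 19.5 kcal/mol at B3LYP-D3(BJ)/6-31G(d), 18.9 kcal/mol at B3LYP-D3(BJ)/def2-TZVP, 24.3 kcal/mol at M06-2X/6-31G(d) and 21.0 kcal/mol at ωB97M-V/def2-TZVP. The blind forecast of 30.0 kcal/mol for the barrier in free energy (harmonic, 1 atm) above the minimum at the reactant end of the path at ωB97M-V/def2-TZVP//B3LYP-D3(BJ)/def2-SVP in the gas phase lies 9.0 kcal/mol over the calculated value.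

Next comes the geometry. What has to be known here is where C2 stands relative to each of its two neighbours at the transition state, and each distance needs a reference at one end of the path. The bond that breaks shows an O7-C2 distance of 1.39 Å at the reactant end of the path and an O7-C2 distance of 1.80 Å at the transition state. The forecast of 1.82 Å for O7-C2 is 0.02 Å longer than the calculated value and counts as a hit. The bond that forms shows an N5-C2 distance of 1.42 Å at the product end of the path and an N5-C2 distance of 1.93 Å at the transition state. The forecast of 1.78 Å for N5-C2 is 0.15 Å shorter than the calculated value and counts as a hit. Still, the guess that the breaking bond would be stretched beyond the forming one does not hold: N5-C2 is the longer of the two at the transition state.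

A distance is one measure, and a careful reader will want a second one. By bond order is meant the Wiberg bond order in the IAO basis, by charge the IAO charge, at B3LYP-D3(BJ)/def2-SVP. What do the electrons do at the saddle point? The optimised structure has an N5-C2 bond order of 0.41 at the transition state and an O7-C2 bond order of 0.45. Around C3 it has a C3-O7 bond order of 1.33 and a C3-N5 bond order of 1.60. Charge comes next, each atom taken beside itself in the reactant: the calculation assigns -0.32 e on O7 at the reactant end of the path and -0.43 e on O7 at the transition state. The nitrogen has -0.33 e on N5 at the reactant end of the path beside -0.29 e on N5 at the transition state. The acetyl carbon has 0.53 e on C2 at the reactant end of the path beside 0.50 e on C2 at the transition state.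

One question remains: where on the path does the saddle point stand? N5-C2 stands at 38% of its change in bond order, and O7-C2 stands at 54% of its change in bond order. The two forming and breaking bonds have made 46% of their change in bond order on average. The blind forecast that the transition state would be central holds: the transition state is central.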